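Which bonds change in the reaction of this alkyne with this borane, and how high is the barrier of the step?

The groups on the reacting atoms stand in the labelled reaction `Fc1c(F)c(F)c([C:9]#[CH:4])c(F)c1F.C1CO[BH:6]O1>>Fc1c(F)c(F)c([C:9](=[CH2:4])[B:6]2OCCO2)c(F)c1F`. C9 carries a benzene ring whose other five carbons each bear fluorine, so both ring positions next to the point of attachment hold a fluorine atom. C4, the other end of the triple bond, is the terminal carbon and bears one hydrogen. B6 stands in a five-membered ring with two oxygen atoms and two methylene carbons; the oxygen atoms are its ring neighbours, and H6 is its third substituent. Neither reactant has a formal charge.

As drawn, from left to right, this step is a hydroboration of an alkyne by a free monomeric borane, boron and hydrogen adding to one side over four centres.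

The reacting atoms are C9, C4, B6 and H6. Boron attaches to C9, the alkyne carbon that bears the fluorinated ring, and H6 attaches to C4, the terminal carbon: C9-B6 and C4-H6 are the two bonds that form. B6-H6 is the one bond that breaks. The triple bond C9-C4 of the alkyne is drawn as a double bond on the product side. The product is an alkene: C9 now bears the fluorinated ring and the boron ring, C4 is a methylene end with the former H6 as one of its two hydrogens, and B6 bears C9 in place of H6 beside its two oxygen atoms.

Both barriers count from the separated molecules, at B3LYP-D3(BJ)/def2-SVP, with geometries and harmonic frequencies of that level, as ideal gases at 298.15 K and 1 atm each; in this class two molecules meet at the saddle point. Zero-point energy, thermal enthalpy and entropy all change on the way up; the first two changes, and minus the temperature times the third, make the electronic barrier a free energy of activation. The electronic barrier of this step, 33.0 kcal/mol, becomes 44.5 kcal/mol in free energy: the correction amounts to +11.5 kcal/mol. Two molecules become one unit at the saddle point, so free motion turns into vibration: the entropy term alone comes to +12.1 kcal/mol. In the 126 steps counted for this class the median correction is +12.8 kcal/mol, four in five from +11.2 kcal/mol to +14.2 kcal/mol; this step's correction lies inside that range. For a further step of the class: its electronic barrier plus 12.8 kcal/mol, margin 1.6 kcal/mol: enough in at least four of five counted steps. For this step the sum is 45.8 kcal/mol, the computed barrier 44.5 kcal/mol: a gap of 1.3 kcal/mol, inside the margin.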